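We begin at the board with the two reacting centres and their neighbours, and the step as drawn is `c1ccc(cc1OCc1nc2cc(F)ccc2cc1)NC(C[C@](C(=O)[O-:8])(C)CC)=O.[CH3:3][Cl:7]>>C(=O)([C@](C)(CC(=O)Nc1cccc(c1)OCc1ccc2c(cc(cc2)F)n1)CC)[O:8][CH3:3].[Cl-:7]`. O8 carries the negative charge of a carboxylate group. The carboxylate carbon is bonded to a carbon that bears an ethyl group, a methyl group and a methylene group joined to the amide carbonyl. On the other partner, C3 bears three hydrogens and Cl7. Between the two sides of the arrow the O8-C3 bond forms and the C3-Cl7 bond breaks, and the products are a neutral methyl ester and a chloride ion. The drawing shows a displacement of halide from an alkyl halide by a carboxylate.

How high is the barrier of this step? And when we say "the barrier", which kind of energy do we mean, and from which zero do we count it?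

Let us fix our terms: counting starts at the isolated molecules, with gas-phase electronic energy, if nothing else is said. Both geometries and energies were obtained with a neural network potential, OrbMol v2. In the calculation this step carries a 10.4 kcal/mol barrier, in electronic energy, above the separate molecules. One starting conformer stands behind the barrier.

Now we leave the bare electronic energy and turn to free energy. In the treatment of low modes after Grimme, each vibration's entropy lies between that of a harmonic oscillator and that of a free rotor, the softer the vibration the closer to the rotor, while zero-point energy and enthalpy stay harmonic. Free energy (low modes treated after Grimme, 1 atm and 298 K) in place of electronic energy lifts the barrier counted from the separate molecules by 12.3 kcal/mol. The free-energy figure for our step is a 22.7 kcal/mol barrier, in free energy, above the isolated molecules.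

From where do we count? The two partners offer us two zeros, one with the molecules apart and one with the two bound as a pair. The second zero gives a 20.3 kcal/mol barrier, in electronic energy, above the two partners' complex. Counting from the partners' complex instead of the separated molecules adds 9.9 kcal/mol to the electronic barrier. On the free-energy side this zero gives a 22.4 kcal/mol barrier, in free energy, above the two partners' complex. The potential mimics ωB97M-V/def2-TZVPD.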